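`C[C@@:1]1(c2ccc(C(F)(F)F)cc2)[CH:6]=[CH:2][CH2:9][S:7]1(=O)=O`

The bonds that have to be made and broken lie among the atoms C1, C6, C2, C9 and S7 of the step `C[C@@:1]1(c2ccc(C(F)(F)F)cc2)[CH:6]=[CH:2][CH2:9][S:7]1(=O)=O>>C/[C:1](c1ccc(C(F)(F)F)cc1)=[CH:6]\[CH:2]=[CH2:9].O=[S:7]=O`. As drawn, from left to right, this step is a cheletropic loss of sulfur dioxide from a 3-sulfolene to a diene. The reactant side is one molecule, `C[C@@:1]1(c2ccc(C(F)(F)F)cc2)[CH:6]=[CH:2][CH2:9][S:7]1(=O)=O`: a five-membered ring of four carbons and one sulfur, with two oxygens on the sulfur. The product side is two molecules, the open-chain diene `C/[C:1](c1ccc(C(F)(F)F)cc1)=[CH:6]\[CH:2]=[CH2:9]` and sulfur dioxide `O=[S:7]=O`. S7 is bonded to two carbons of the ring, C1 and C9, and C1-S7 and C9-S7 are the two bonds that break; S7 then carries only its two oxygens, as a separate molecule. No pair of atoms unbonded in the reactant is bonded on the product side: the diene takes shape from four carbons already linked in sequence, C1, C6, C2, C9. C1-C6 rises to a double bond. C2-C9 rises to a double bond. C6-C2, the double bond of the five-membered ring, drops to a single bond. The two carbons that give up their bonds to S7 differ: C1 carries a methyl group and a phenyl ring with a trifluoromethyl group para to C1, while C9 is a methylene carbon with two hydrogens. C1 is a stereocentre in the reactant, with S7 as one of its four different substituents; on the product side it is a carbon of the C1-C6 double bond, drawn with the methyl group cis to C2. The geometries, the harmonic frequencies and the energies all come from one level, B3LYP-D3(BJ)/def2-SVP in the gas phase; each reaction energy is the difference between the separate, relaxed molecules of the two sides: what the product side has, less what the reactant side has; throughout this class one molecule becomes two. This step's reaction energy: 5.8 kcal/mol in electronic energy, 2.4 kcal/mol with zero-point energy; the correction is -3.4 kcal/mol. Every vibration keeps some energy even at absolute zero, its zero-point energy; one molecule ends as two, so some vibrations have turned into free motion, and the product side holds less zero-point energy. Class aside, over 8,144 computed steps in which one molecule becomes two, none larger than 24 non-hydrogen atoms, the median of the corrections is -3.8 kcal/mol and four in five fall between -5.0 kcal/mol and -2.4 kcal/mol; for any such step of a class not counted here: take 3.8 kcal/mol off its electronic reaction energy; margin 1.4 kcal/mol. Among 493 counted steps of this class the median correction is -3.5 kcal/mol; -3.8 kcal/mol to -3.2 kcal/mol holds four in five; this step's own correction lies inside that range. Knowing the class sharpens the estimate: take 3.5 kcal/mol off the electronic reaction energy of a further step to reach the one with zero-point energy, margin 0.3 kcal/mol, that range's farthest reach from its median; a margin here is on the correction alone, not on the reaction energy's own accuracy. This step by the coarser rule: 2.0 kcal/mol, against 2.4 kcal/mol from the calculation, a gap of 0.4 kcal/mol, inside that rule's margin of 1.4 kcal/mol. Worked with the class's median, 5.8 kcal/mol less 3.5 kcal/mol comes to 2.3 kcal/mol, 0.1 kcal/mol from the computed 2.4 kcal/mol, inside the class's margin of 0.3 kcal/mol; here the class's rule comes nearer. This step's electronic reaction energy is better taken from ωB97M-V/def2-TZVP, which on the same geometries gives +13.9 kcal/mol.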